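Start with what sits around the reacting carbons in `C/[CH:1]=[CH:3]\[C:7](N)(O)[CH:9]=O`. C7 carries an amino group, a hydroxyl group and the formyl carbon C9, and its fourth bond goes to the alkene carbon C3. C3 is doubly bonded to C1, and C1 bears a methyl group. In the product `C[CH:1]([CH:9]=O)/[CH:3]=[C:7](\N)O` the formyl group stands on C1, next to that methyl group, while the amino and hydroxyl groups remain on C7.

Reading one drawing against the other gives the bookkeeping. C9-C1 forms. C7-C9 breaks. C7-C3 rises to a double bond. C3-C1 drops to a single bond. So the formyl group moves from one end of a three-carbon unit to the other, and the double bond shifts the opposite way. The reacting atoms C9, C7, C3 and C1 form a ring of four atoms at the transition state.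

That leaves three things open. How high is the climb for such a shift? Where on the path does the top lie? And does the formyl carbon let go of C7 while it takes hold of C1, or does one of these events run ahead of the other?

Two conventions come in here: energies are given in electronic energy at B3LYP-D3(BJ)/def2-SVP in the gas phase, unless something else is named, and a barrier is counted from the minimum at the reactant end of the path, and bond orders are Wiberg bond orders in the IAO basis and charges are IAO charges.

Begin at the reactant end and look at the formyl carbon, at its distance to the carbon it leaves and to the carbon it is heading for. The calculation finds that 1% into the stretch of the path in which the bonds change, the electronic energy at B3LYP-D3(BJ)/def2-SVP in the gas phase stands at 17.4 kcal/mol above the minimum at the reactant end of the path; C9-C1 is 2.72 Å long (bond order 0.06), C7-C9 is 1.61 Å long (0.86).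

Next comes the top of the path. For its place, the calculation finds that the transition state comes at 48% of the stretch of the path in which the bonds change. What does it cost to get there? The calculation gives a 52.3 kcal/mol barrier in electronic energy above the minimum at the reactant end of the path at B3LYP-D3(BJ)/def2-SVP in the gas phase. On the same geometries, the second method gives a 60.4 kcal/mol barrier in electronic energy above the minimum at the reactant end of the path at ωB97M-V/def2-TZVP//B3LYP-D3(BJ)/def2-SVP in the gas phase.

Now go on to the product end and look again at the same two distances from C9. By the calculation, 99% into the stretch of the path in which the bonds change, the electronic energy at B3LYP-D3(BJ)/def2-SVP in the gas phase stands at 16.5 kcal/mol above the minimum at the reactant end of the path; C9-C1 is 1.56 Å long (bond order 0.91), C7-C9 is 2.47 Å long (0.06).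

The question of sequence remains. The measure is the place on the path at which each bond order has covered the middle of its own change. For the old bond, the calculation finds that C7-C9 is half changed at 37% of the stretch of the path in which the bonds change. For the new bond, it finds that C9-C1 is half changed at 69% of that stretch. As for the sequence, the calculation finds that along the path C9-C1 lags behind C7-C9.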